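On the ketene `O=[C:6]=[CH:7]F`, C7 carries a fluorine and one hydrogen and is double-bonded to C6, which is in turn double-bonded to the ketene oxygen. C6 has no other substituent. On the aldehyde `CC(C)(C)OC[CH:3]=[O:5]`, the carbonyl carbon C3 carries one hydrogen and a methylene group. That methylene bears an ether oxygen, and the ether oxygen bears a tert-butyl group. O5 is the carbonyl oxygen of the aldehyde and is bonded to C3 alone. The product as drawn is `CC(C)(C)OC[C@H:3]1[C@H:7](F)[C:6](=O)[O:5]1`. The step drawn here, read from left to right, is a [2+2] cycloaddition of a ketene with a carbonyl compound to a beta-lactone.

Two bonds form between the partners. C7-C3 is a new bond, joining the fluorine-bearing carbon of the ketene to the carbonyl carbon of the aldehyde. C6-O5 is the other new bond, joining the middle carbon of the ketene to the aldehyde oxygen. C7-C6 drops to a single bond. C3-O5 also drops to a single bond. The drawn structures show no bond breaking outright, and the ether side chain has no bond that changes.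

What is new in the product is a ring of four atoms: C3, C7, C6 and O5. C6 now bears the ring oxygen and keeps its own oxygen as a carbonyl group. C7 bears the fluorine and a hydrogen, and C3 bears a hydrogen and the ether side chain. Both C3 and C7 are drawn with a defined configuration.

Gas phase, electronic energies, barriers from the separated molecules; the geometries come from B3LYP-D3(BJ)/def2-SVP. The barrier of this step: 11.5 kcal/mol at B3LYP/def2-SVP; 7.3 kcal/mol at B3LYP-D3(BJ)/def2-SVP; the move, -4.2 kcal/mol. For that change the class's median is -5.8 kcal/mol over 357 steps computed alike; eight of ten lie between -7.6 kcal/mol and -4.4 kcal/mol; this step lies over the upper end of that span. Add the class's median to a barrier at B3LYP/def2-SVP: in eight of ten or more of these steps the sum lay within 1.8 kcal/mol of the barrier at B3LYP-D3(BJ)/def2-SVP; on a next step of the class allow for as much. Tried on this step: 5.7 kcal/mol expected, 7.3 kcal/mol found at B3LYP-D3(BJ)/def2-SVP: off by 1.6 kcal/mol, inside the allowance.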